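In `C=[C:2](C)[C:5](O)(O)[C-:9]=[NH2+:1]` the carbon C5 carries two hydroxyl groups, the alkenyl carbon C2 and the carbon C9. C2 itself bears a methyl group and a terminal methylene group. C9 is drawn with a negative formal charge and a double bond to N1, which is drawn with a positive formal charge and holds two hydrogens. In the product `C=[C:2](C)[C:9]([NH2:1])=[C:5](O)O` the alkenyl group stands on C9 next to an amino group. The bond C9-C2 forms, and C5-C2 breaks. C9-N1 drops to a single bond, and C5-C9 rises to a double bond. At the transition state the reacting atoms C2, C5 and C9 form a ring of three atoms. How high is the barrier for this shift of the alkenyl group, and how long does a molecule wait to cross it? On the energies, what follows is free energy (low modes after Grimme, 1 M) at ωB97M-V/def2-TZVP on geometries from B3LYP-D3(BJ)/def2-SVP in the gas phase wherever nothing else is named, with each barrier counted from the minimum at the reactant end of the path. The calculation finds a barrier in free energy (low modes after Grimme, 1 M) above the minimum at the reactant end of the path at ωB97M-V/def2-TZVP//B3LYP-D3(BJ)/def2-SVP in the gas phase that comes to 29.8 kcal/mol. A rate constant here is what transition state theory gives for such a barrier at one temperature, for the gas phase. A half-life is the time after which half of the starting molecules are left at that rate constant. The theory returns an Eyring rate constant of 9.5 x 10^-10 s-1 at 298.15 K (25 °C), from the free energy (low modes after Grimme, 1 M) barrier carried to that temperature. This yields a half-life of 23.1 y at 298.15 K (25 °C), from the free energy (low modes after Grimme, 1 M) barrier carried to that temperature. Such a time is counted in years, decades of them. The second temperature brings an Eyring rate constant of 2.0 x 10^-4 s-1 at 393 K (120 °C), from the free energy (low modes after Grimme, 1 M) barrier carried to that temperature, and with it a half-life of 59.1 min at 393 K (120 °C), from the free energy (low modes after Grimme, 1 M) barrier carried to that temperature. That is a time counted in minutes. The same treatment arrives at a temperature of 120 °C at which the half-life comes to one hour. All of these times are estimates from a computed barrier.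
None of these times is sharper than the barrier behind it, and a barrier at this level may be off by 3 to 5 kcal/mol, which at room temperature is a factor of about 160 to 4,600 in rate.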